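Two bonds have to be made in `O=[C:5]=[C:6](F)F.C1CC1[C:3]#[CH:9]>>O=[C:5]1[C:6](F)(F)[C:3](C2CC2)=[CH:9]1`: C6-C3 forms and C5-C9 forms. C6-C5 drops to a single bond. C9-C3 stands as a triple bond on the left and as a double bond on the right. C5 keeps its oxygen, C6 keeps both fluorines, C3 keeps the cyclopropyl group, and C9 keeps its hydrogen. The product holds a four-membered ring with a carbonyl group in it. The step drawn here, read from left to right, is a [2+2] cycloaddition of a ketene with an alkyne to a cyclobutenone.

Now the open questions. How high is the barrier of this step? What becomes of that number as I move from one kind of energy to the next? From where do I start the count? Where does the step end? I take them in that order.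

I need one fixed reference before any energy, and I set it now: unless the sentence names something else, read every energy as electronic energy at ωB97M-V/def2-TZVP on geometries from B3LYP-D3(BJ)/def2-SVP in the gas phase and every barrier as measured from the separated molecules. On that footing the calculation finds a barrier of 4.3 kcal/mol in electronic energy above the separated molecules at ωB97M-V/def2-TZVP//B3LYP-D3(BJ)/def2-SVP in the gas phase. That bare electronic number is my base, and I go on from it one kind of energy at a time.

Next I get a barrier of 4.9 kcal/mol in electronic energy with zero-point energy above the separated molecules at ωB97M-V/def2-TZVP//B3LYP-D3(BJ)/def2-SVP in the gas phase. Enthalpy is my next stop. Here I have a barrier of 4.5 kcal/mol in enthalpy above the separated molecules at ωB97M-V/def2-TZVP//B3LYP-D3(BJ)/def2-SVP in the gas phase. Then free energy, with every vibration harmonic. This step lands on a barrier of 16.4 kcal/mol in free energy (harmonic, 1 atm) above the separated molecules at ωB97M-V/def2-TZVP//B3LYP-D3(BJ)/def2-SVP in the gas phase.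

The low modes are next. The treatment after Grimme gives each vibration an entropy between that of a harmonic oscillator and that of a free rotor, closer to the rotor the softer the vibration, and it leaves zero-point energy and enthalpy harmonic. With that treatment I reach a barrier of 17.3 kcal/mol in free energy (low modes after Grimme, 1 atm) above the separated molecules at ωB97M-V/def2-TZVP//B3LYP-D3(BJ)/def2-SVP in the gas phase.

What about the standard state? Switching it under the harmonic treatment, I arrive at a barrier of 14.5 kcal/mol in free energy (harmonic, 1 M) above the separated molecules at ωB97M-V/def2-TZVP//B3LYP-D3(BJ)/def2-SVP in the gas phase. Switching it under the treatment after Grimme, I arrive at a barrier of 15.4 kcal/mol in free energy (low modes after Grimme, 1 M) above the separated molecules at ωB97M-V/def2-TZVP//B3LYP-D3(BJ)/def2-SVP in the gas phase.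

Now the zero. Everything so far starts from the separated molecules. Starting from the complex that the two partners form, I get a barrier of 7.8 kcal/mol in electronic energy above the complex of the two partners at ωB97M-V/def2-TZVP//B3LYP-D3(BJ)/def2-SVP in the gas phase. From the same complex, the harmonic free energy comes to a barrier of 10.5 kcal/mol in free energy (harmonic, 1 atm) above the complex of the two partners at ωB97M-V/def2-TZVP//B3LYP-D3(BJ)/def2-SVP in the gas phase. The treatment after Grimme comes to a barrier of 9.3 kcal/mol in free energy (low modes after Grimme, 1 atm) above the complex of the two partners at ωB97M-V/def2-TZVP//B3LYP-D3(BJ)/def2-SVP in the gas phase.

How far apart do the two zeros lie at the level of the geometries? Counted from the complex of the two partners the barrier in electronic energy at B3LYP-D3(BJ)/def2-SVP in the gas phase is 5.3 kcal/mol higher than counted from the separated molecules. One caution: in a basis of this size each partner borrows the other's basis functions once the two are close, which lowers the complex and the transition state by a few kcal/mol against the separated molecules (basis-set superposition).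

Last question: where does the step lead? The step ends with a -71.4 kcal/mol reaction energy in electronic energy between the minima at the two ends of the path at ωB97M-V/def2-TZVP//B3LYP-D3(BJ)/def2-SVP in the gas phase. The calculation also gives a -69.9 kcal/mol reaction energy in electronic energy between the minima at the two ends of the path at B3LYP-D3(BJ)/def2-SVP in the gas phase.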